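Look at the two molecules on the board before you touch any energy. The first is the azide `Clc1ccccc1[N:6]=[N+:7]=[N-:8]`. Its N6 carries a benzene ring, and that ring has a chlorine on the carbon next to the one bonded to N6. N7 stands in the middle of the chain with the formal positive charge, and N8 at the open end has the formal negative charge and bears no group. The second molecule is the alkyne `FC(F)(F)C[C:9]#[CH:2]`. Its triple bond joins C9 and C2. C2 bears a hydrogen, while C9 bears a methylene group, and that methylene carries the trifluoromethyl group.

What can these two do? Each end of the azide chain can meet a carbon of the triple bond, and each product is drawn with a five-membered ring. There are two ways to pair the ends. On the substituted carbon at substituted nitrogen path, drawn as `Clc1ccccc1[N:6]=[N+:7]=[N-:8].FC(F)(F)C[C:9]#[CH:2]>>FC(F)(F)C[c:9]1[n:6](-c2ccccc2Cl)[n:7][n:8][cH:2]1`, N6-C9 and N8-C2 form. On the substituted carbon at terminal nitrogen path, drawn as `Clc1ccccc1[N:6]=[N+:7]=[N-:8].FC(F)(F)C[C:9]#[CH:2]>>FC(F)(F)C[c:9]1[n:8][n:7][n:6](-c2ccccc2Cl)[cH:2]1`, N6-C2 and N8-C9 form. Now read the two products. In `FC(F)(F)C[c:9]1[cH:2][n:8][n:7][n:6]1-c1ccccc1Cl` the aryl ring on N6 and the side chain on C9 stand on neighbouring ring atoms. In `FC(F)(F)C[c:9]1[cH:2][n:6](-c2ccccc2Cl)[n:7][n:8]1` C2 lies between N6 and C9.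

What would you forecast from these drawings alone? The forecaster reasoned that the pull of the trifluoromethyl group would reach the triple bond only weakly through the methylene. It thought that the groups on the ring would matter more. The forecaster argued that the ortho chlorine would force the aryl ring to twist against the incoming alkyl group on the substituted carbon at substituted nitrogen path. On the other path the two groups should stand across the ring from each other. The forecaster expected that the substituted carbon at terminal nitrogen path would have the lower barrier.

As a convention, energies are given in electronic energy at ωB97M-V/def2-TZVP//B3LYP-D3(BJ)/def2-SVP in the gas phase and a barrier is counted from the separated molecules, unless something else is named. Now the two barriers. The blind forecast that the substituted carbon at terminal nitrogen path would have the lower barrier does not hold: the barrier in electronic energy above the separated molecules at ωB97M-V/def2-TZVP//B3LYP-D3(BJ)/def2-SVP in the gas phase on the substituted carbon at terminal nitrogen path, 17.0 kcal/mol, and that on the substituted carbon at substituted nitrogen path, 17.1 kcal/mol, are about the same.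

Let us walk each path to its saddle point, starting with the substituted carbon at substituted nitrogen path. How long are its two forming contacts? N8-C2 at the transition state of the substituted carbon at substituted nitrogen path, 2.11 Å, is shorter than N6-C9, 2.22 Å. Now take the other path and its pair of contacts. N6-C2 at the transition state of the substituted carbon at terminal nitrogen path, 2.18 Å, and N8-C9, 2.16 Å, are about the same.

Back to the two barriers, then. The barrier in electronic energy above the separated molecules at ωB97M-V/def2-TZVP//B3LYP-D3(BJ)/def2-SVP in the gas phase of the substituted carbon at substituted nitrogen path and that of the substituted carbon at terminal nitrogen path lie 0.1 kcal/mol apart, which counts as about the same. Which path, then, do you name? The substituted carbon at terminal nitrogen path and the substituted carbon at substituted nitrogen path lie too close to name a winner.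

What can the saddle points tell you about how far the forming bonds have come? For this question, by bond order is meant the Wiberg bond order in the IAO basis, at B3LYP-D3(BJ)/def2-SVP. Set the paths side by side, and the mean share of their change in bond order that the two forming bonds have made at the transition state of the substituted carbon at terminal nitrogen path, 22%, and that at the transition state of the substituted carbon at substituted nitrogen path, 23%, are about the same. And where along the path do the saddle points sit? The transition state is early in both paths. What of the pair of bonds on the second path? At the transition state of the substituted carbon at terminal nitrogen path, N8-C9 and N6-C2 are about equally far along. Next comes the balance between the two forming bonds in each path, read as a synchronicity. The synchronicity at the transition state of the substituted carbon at substituted nitrogen path, 0.90, is smaller than that at the transition state of the substituted carbon at terminal nitrogen path, 0.99.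

Now look at the two products. The reaction energy in electronic energy between the separate, relaxed molecules of the two sides at ωB97M-V/def2-TZVP//B3LYP-D3(BJ)/def2-SVP in the gas phase on the substituted carbon at terminal nitrogen path, -75.4 kcal/mol, and that on the substituted carbon at substituted nitrogen path, -74.9 kcal/mol, are about the same. Last comes one more pair of numbers. The barrier in electronic energy above the separated molecules at B3LYP-D3(BJ)/def2-SVP in the gas phase on the substituted carbon at terminal nitrogen path, 12.3 kcal/mol, and that on the substituted carbon at substituted nitrogen path, 12.3 kcal/mol, are about the same.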